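Start with the bonds to be made and broken: which are they in `CO[C@@:8]12[CH:1]=[CH:6][C@@H:9]([O:7][C:11]1=O)[CH:3]=[C:2]2C>>CO[c:8]1[cH:1][cH:6][cH:9][cH:3][c:2]1C.O=[C:11]=[O:7]`? As drawn, from left to right, this step is a retro-Diels-Alder loss of carbon dioxide from the bicyclic adduct of a 2-pyrone and an alkyne. C8-C11 and C9-O7 break, and no new bond joins two atoms that stood apart. What is the reactant? It is a six-membered carbocycle of C8, C1, C6, C9, C3 and C2, bridged between C8 and C9 by a lactone link of two atoms, C11 and O7. C1-C6 and C2-C3 are drawn as double bonds. What sits at the reacting atoms? C8 carries a methoxy group, C9 carries one hydrogen, C2 carries a methyl group, and C11 carries a carbonyl oxygen. What are the products? C11, O7 and that carbonyl oxygen make up carbon dioxide, in which O7-C11 rises to a double bond. The carbocycle becomes a benzene ring: C8-C1, C8-C2, C6-C9 and C9-C3 gain double-bond character, and C1-C6 and C2-C3 are now bonds of that ring. All barriers rest on electronic energies from B3LYP-D3(BJ)/def2-SVP; the zero of every barrier is the reactant at its lowest located minimum; nothing was optimised in a solvent model: the gas-phase geometries are kept, and the energy in such a model is computed on them as they are. This step's barrier stands at 11.8 kcal/mol in the gas phase and at 10.7 kcal/mol in a conductor-like polarizable continuum model of acetonitrile: a change of -1.1 kcal/mol. With 367 steps of this class counted, the shift of the barrier has -1.0 kcal/mol as its median and -1.8 kcal/mol to -0.2 kcal/mol as the span of eight in ten; this step, itself counted, lies within that span. As for a further step of this class, take 1.0 kcal/mol off its barrier in the gas phase to estimate the one in the conductor-like model of acetonitrile; the margin that goes with the estimate is 0.8 kcal/mol (so far does the span reach from its median); the margin takes up the spread of the shift: how near a continuum model comes to a real solvent is another matter; more than half of the median shift is margin here (0.8 kcal/mol of 1.0 kcal/mol): the direction carries to a further step, the size much less so. For the step at hand, 11.8 kcal/mol less 1.0 kcal/mol gives 10.8 kcal/mol; in the conductor-like model of acetonitrile the calculation finds 10.7 kcal/mol, a distance of 0.1 kcal/mol, inside the margin; with nothing taken off the gap would be 1.1 kcal/mol.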